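I read the drawing first, starting with what hangs on the reacting atoms. The reaction is `C[C:3](C#N)=[N+:5]=[N-:4].C/[N:7]=[CH:9]/CC(F)F>>C[C@@:3]1(C#N)[N:5]=[N:4][N:7](C)[C@@H:9]1CC(F)F`. In the diazo compound, C3 carries a methyl group and a cyano group and has no hydrogen. It is double-bonded to N5, the middle nitrogen, which has the formal plus charge. N4 is the end nitrogen, with the formal minus charge. In the imine, N7 carries a methyl group, and C9, across the double bond, carries one hydrogen and a short chain. The methylene carbon of that chain sits right next to C9, and the two fluorines are on the carbon beyond it.

Two bonds form: C3-C9 and N4-N7. C3-N5 drops to a single bond, and so does C9-N7. N5-N4 is drawn double on both sides. The product has a five-membered ring with three nitrogens in a row, N5, N4 and N7, closed by C9 and C3. The cyano and methyl groups on C3 come through unchanged as drawn, and the chain stays on C9. C3 ends up with four different groups on it, as does C9, and the drawing gives a set configuration at each.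

As drawn, from left to right, this step is a 1,3-dipolar cycloaddition of a diazo compound to an imine.

A word on the terms comes first. What follows is electronic energy at B3LYP-D3(BJ)/def2-SVP in the gas phase, with each barrier counted from the complex of the two partners, wherever nothing else is named. The bond orders are of Wiberg's kind, in the IAO basis. The path runs in one stage.

Where does the transition state lie? The transition state lies at 43% of the stretch of the path in which the bonds change. And how far have the bond changes come at that spot? Judged by how far the bond changes have come at the transition state, 40% on average (under 40% early, over 60% late), the transition state is central; the per cent of the stretch says where it lies on the way, which is another measure. For the geometry there, keep an eye on C3 and C9, and on N4 and N7. The point at 43% of the stretch of the path in which the bonds change has an electronic energy at B3LYP-D3(BJ)/def2-SVP in the gas phase of 26.5 kcal/mol above the complex of the two partners, with 2.09 Å for C3-C9 (bond order 0.45), 2.07 Å for N4-N7 (0.38).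

How high is the barrier for this step? The calculation gives a barrier of 26.5 kcal/mol at B3LYP-D3(BJ)/def2-SVP in the gas phase, in electronic energy, above the complex of the two partners, and next to it stands a barrier of 27.6 kcal/mol at ωB97M-V/def2-TZVP//B3LYP-D3(BJ)/def2-SVP in the gas phase, in electronic energy, above the complex of the two partners.

Look at the same pairs of atoms once more, C3 with C9 and N4 with N7, on the other side of the top. The point at 98% of the stretch of the path in which the bonds change has an electronic energy at B3LYP-D3(BJ)/def2-SVP in the gas phase of 4.1 kcal/mol below the complex of the two partners, with 1.57 Å for C3-C9 (bond order 0.94), 1.43 Å for N4-N7 (1.05). From the point at 98% of that stretch the energy has 7.0 kcal/mol yet to fall to the minimum at the product end of the path. The step as a whole has a -11.1 kcal/mol reaction energy at B3LYP-D3(BJ)/def2-SVP in the gas phase, in electronic energy, between the minima at the two ends of the path.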